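Start with the groups you can read off at the reacting atoms in this drawing: `COc1ccc(/[CH:5]=[CH:7]\[CH2:6][SiH3:9])cc1>>COc1ccc([C@@H:5]([CH:7]=[CH2:6])[SiH3:9])cc1`. As drawn, from left to right, this step is a 1,3-silyl shift of an allylsilane. What do you have on the left? The reactant is an open-chain alkene. C5 carries one hydrogen and a phenyl ring with a methoxy group para to C5, and it is double-bonded to C7. C7 is joined to C6, a methylene carbon, and C6 holds the silyl group, which is Si9 with its three hydrogens. The phenyl ring and C6 are drawn cis across the C7-C5 double bond. What do you have on the right? The product is a terminal alkene, with C6 as a methylene end double-bonded to C7. C5 is drawn as a stereocentre, and you can count four different groups on it: a hydrogen, the silyl group, the methoxyphenyl ring and the vinyl group made up of C7 and C6. Which bonds are new, and which are gone? Si9-C5 forms as the new bond, and Si9-C6 breaks. In the carbon chain, C6-C7 rises to a double bond, and C7-C5 drops to a single bond. The two levels differ in how the energy is computed, not in the structures: the geometries are those of B3LYP-D3(BJ)/def2-SVP; all energies are electronic energies in the gas phase; each reaction energy is taken between the reactant and the product, each at its lowest located minimum. For this step the calculation gives a reaction energy of 6.2 kcal/mol at B3LYP/def2-SVP and of 5.5 kcal/mol at B3LYP-D3(BJ)/def2-SVP; that is a shift of -0.7 kcal/mol. In this class, with 227 steps counted, the same change of level shifts the reaction energy by -2.0 kcal/mol in the median, by -2.8 kcal/mol to -0.7 kcal/mol in eight of ten; this step is among those counted and lies at the upper end of that span. With a further step of this class in hand, the estimate of the reaction energy at B3LYP-D3(BJ)/def2-SVP is the value at B3LYP/def2-SVP less 2.0 kcal/mol; 1.3 kcal/mol is the margin, as far as that span reaches from the median; the margin is on the shift between the two levels alone, not on how accurate either level is. Applied to this step, the rule turns 6.2 kcal/mol into 4.2 kcal/mol (less 2.0 kcal/mol), where B3LYP-D3(BJ)/def2-SVP gives 5.5 kcal/mol, 1.3 kcal/mol away, inside the margin.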